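Two bonds have to be made in `CC(C)C[C:8](=[O:5])[CH:1]=[C:2]=[O:6].C1C[C:7](=[O:9])C1>>CC(C)C[C:8]1=[CH:1][C:2](=[O:6])[O:9][C:7]2(CCC2)[O:5]1`: O5-C7 and C2-O9. The step drawn here, read from left to right, is a [4+2] cycloaddition of an alpha-oxoketene with a carbonyl compound to a 1,3-dioxin-4-one. The alpha-oxoketene `CC(C)C[C:8](=[O:5])[CH:1]=[C:2]=[O:6]` has its ketone carbon C8 between an isobutyl group and the methine carbon C1; O5 is the ketone oxygen, and C1 is joined by a double bond to the ketene carbon C2, which bears O6 by a second double bond. The carbonyl compound `[O:9]=[C:7]1CCC1` is cyclobutanone: C7 is a member of a four-membered carbocycle, has two ring methylene groups as its neighbours, and bears O9 by a double bond. The four-atom unit of the step is O5, C8, C1 and C2, with O5 and C2 as its ends; the two-atom unit is C7 and O9. Every atom of both partners stays in the product, and no bond is severed outright. O5-C8 drops to a single bond. C1-C2 drops to a single bond. C7-O9 drops to a single bond. C8-C1 rises to a double bond. The product `CC(C)C[C:8]1=[CH:1][C:2](=[O:6])[O:9][C:7]2(CCC2)[O:5]1` holds a new six-membered ring with two ring oxygens. In it C7 bears both O5 and O9 and is the spiro centre shared with the four-membered carbocycle, C2 bears O6 as an ester carbonyl oxygen, and C8 carries the isobutyl group on the ring double bond. Counted from the complex of the two partners: electronic energies, gas phase, geometries from B3LYP-D3(BJ)/def2-SVP throughout. From the separated molecules this step's barrier at B3LYP/def2-SVP reads 4.0 kcal/mol; they first bind to a complex 4.2 kcal/mol below them, and from that complex the barriers here are counted. The depth of the complex is no sharp number here: in a double-zeta basis close partners borrow each other's basis functions, and that lowers both the complex and the transition state by a few kcal/mol against the separated molecules. This step's barrier is 8.2 kcal/mol at B3LYP/def2-SVP and 7.8 kcal/mol at B3LYP-D3(BJ)/def2-SVP: it moves by -0.4 kcal/mol. Eight of ten of the 248 steps of its class computed alike show a move between -1.7 kcal/mol and +1.4 kcal/mol, with a median of -0.7 kcal/mol: this step lies inside that span. Add the class's median to a barrier at B3LYP/def2-SVP: in eight of ten or more of these steps the sum lay within 2.1 kcal/mol of the barrier at B3LYP-D3(BJ)/def2-SVP; on a next step of the class allow for as much. On this step itself 8.2 kcal/mol with the median added gives 7.5 kcal/mol, 0.3 kcal/mol from the 7.8 kcal/mol at B3LYP-D3(BJ)/def2-SVP: within that allowance; with nothing added the two barriers lie 0.4 kcal/mol apart; this step is itself among the 248 steps counted.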